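In `CN(C)C(=O)[C:5](=[CH2:7])[CH2:2][O:8][C:9](C(F)(F)F)=[NH:3]>>CN(C)C(=O)[C:5]([CH2:7][NH:3][C:9](C(F)(F)F)=[O:8])=[CH2:2]`, a dimethylamide group, with two methyl groups on its nitrogen, sits on C5 through its carbonyl carbon, and a trifluoromethyl group sits on C9. The step drawn here, read from left to right, is a [3,3]-sigmatropic rearrangement of an allylic imidate to an amide (the Overman type).

What is the molecule on the left? Six reacting atoms lie in an open chain with N3 and C7 at its two ends. C7 is a methylene end, joined by a double bond to C5. C5 has C2 as its third partner, apart from the carbonyl carbon of the dimethylamide group. C2 carries two hydrogens and is bound to O8, the oxygen of the imidate. O8 is bound to C9, and C9 carries N3 through a double bond. N3 bears one hydrogen.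

What is the molecule on the right? It is an amide in which N3, with one hydrogen, links C7 to the carbonyl carbon C9, and O8 is the carbonyl oxygen. C7 carries two hydrogens and is bound to C5. C2 is now the methylene end on C5. This molecule holds two amide groups, one on each side of C7.

Which bonds are new, and which are gone? N3-C7 forms, between the two ends of the chain. O8-C2 breaks, in its middle.

What becomes of the bonds between these? C9-O8 rises to a double bond, and N3-C9 drops to a single bond. C2-C5 rises to a double bond, and C5-C7 drops to a single bond.

The geometries come from B3LYP-D3(BJ)/def2-SVP and stay the same at both levels; by reaction energy is meant the difference between the reactant and the product, each at its lowest located minimum; all energies are electronic energies in the gas phase. This step's reaction energy reads -20.7 kcal/mol at B3LYP-D3(BJ)/def2-SVP and -18.3 kcal/mol at ωB97M-V/def2-TZVP; the shift is +2.4 kcal/mol. Over 279 counted steps of this class, shifts run from +0.6 kcal/mol to +4.7 kcal/mol in eight cases of ten, with a median of +2.6 kcal/mol; among those counted, this step lies inside that span. With a further step of this class in hand, add 2.6 kcal/mol to the value at B3LYP-D3(BJ)/def2-SVP, and the result estimates its reaction energy at ωB97M-V/def2-TZVP, allowing 2.1 kcal/mol (how far the span above reaches from its median); such a margin covers the move from one level to the other and says nothing of the error left at the second. On this step: -20.7 kcal/mol plus 2.6 kcal/mol gives -18.1 kcal/mol; at ωB97M-V/def2-TZVP the calculation gives -18.3 kcal/mol; the difference, 0.2 kcal/mol, is inside the margin.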